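`C[C@@:2]1(C(F)(F)F)[CH2:3][C:8](=O)[O:5]1>>C[C:2](C(F)(F)F)=[CH2:3].O=[C:8]=[O:5]`

`CCC[C@@:2]1(C)[CH2:3][C:8](=O)[O:5]1>>CCC[C:2](C)=[CH2:3].O=[C:8]=[O:5]`

The two reactions shown share their class: either one, taken from left to right as drawn, is a loss of carbon dioxide from a beta-lactone ([2+2] cycloreversion to an alkene).

The single change between the two structures is one group on C2: the trifluoromethyl member bears a trifluoromethyl group there, the propyl member a propyl group. On the left-hand side of each reaction stands one molecule, with a four-membered ring of C2, C3, C8 and O5; C8 also bears a carbonyl oxygen outside the ring, and C2 bears a methyl group beside the group that varies. On the right-hand side stand two molecules: an alkene containing C2 and C3, and carbon dioxide, made up of C8, O5 and the carbonyl oxygen. The ring is gone on that side. In both reactions, C3-C8 breaks and C2-O5 breaks. C2-C3 rises to a double bond, and O5-C8 rises to a double bond, so C8 ends with two double bonds to oxygen. The varied group therefore stands directly on an atom whose bonds change: on the left-hand side, C2 is the ring carbon bonded to O5; on the right-hand side, C2 is the substituted alkene carbon, and C3 is the methylene end. Carbon dioxide holds no part of the varied group.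

The four numbers rest on the structures optimised at B3LYP-D3(BJ)/def2-SVP, on which the harmonic frequencies are computed at the same level; lower means more negative or less positive, and a lower member is named only where the two differ by more than 1.0 kcal/mol; only the kind of energy changes; level and medium stay B3LYP-D3(BJ)/def2-SVP and the gas phase; a reaction energy is, for both members, the difference between the separate, relaxed molecules of the two sides, left-hand side subtracted from right-hand side; the conditions behind a free energy are an ideal gas at 1 atm for each molecule, and 298.15 K; one molecule ends as two in both reactions: translation and rotation are gained at the cost of vibration, a gain of entropy that the free energy counts and the electronic energy does not. In electronic energy, -8.8 kcal/mol is computed as the reaction energy of the trifluoromethyl member, -6.1 kcal/mol as that of the propyl member; the difference comes to 2.7 kcal/mol, and the lower value belongs to the trifluoromethyl member. The trifluoromethyl member has a reaction energy of -22.6 kcal/mol in free energy, the propyl member one of -20.1 kcal/mol: a difference of 2.5 kcal/mol, and the trifluoromethyl member lies lower. The difference, the propyl member's reaction energy less the trifluoromethyl member's, is itself a reaction energy: that of a formal exchange, the propyl member's reaction run forwards and the trifluoromethyl member's run backwards. The step from electronic energy to free energy changes the reaction energy of the trifluoromethyl member by -13.8 kcal/mol and that of the propyl member by -14.0 kcal/mol; the difference between the two changes by 0.2 kcal/mol, from +2.7 kcal/mol to +2.5 kcal/mol. In this class, where 196 pairs of 106 reactions are counted, by size, reaction energies shift by 13.7 kcal/mol in the median and differences change by 0.4 kcal/mol; eight in ten differences change by no more than 0.7 kcal/mol; of 140 pairs with a lower member in electronic energy, that member is still the lower in free energy in 133, the other one in none, and the call is too close in 7; the pairs counted for the class include this pair. If a further pair from the class is to be judged, the difference in electronic energy serves as the estimate in free energy, to within 0.7 kcal/mol eight times out of ten; the lower member stays the lower in 133 of 140 pairs that can be ranked; a difference changes by 0.4 kcal/mol in the median, a reaction energy on its own shifts by 13.7 kcal/mol: at least twice as much; what is measured is the change of the kind of energy, not the error of the harmonic treatment. The rule, applied to this pair, misses by 0.2 kcal/mol, within the 0.7 kcal/mol allowed; the ranking is the same both times: the trifluoromethyl member lies lower in electronic energy and in free energy.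

How often such an estimate holds was counted on some computed cases of the class; for further cases it may hold less often.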